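The bonds to be made and broken can be read from this reaction: `C[c:2]1[n:11][n:5][cH:1][n:4][n:3]1.C1CC1[C:9]#[CH:10]>>C[C@@:2]12[N:11]=[N:5][C@@H:1]([N:4]=[N:3]1)[C:9](C1CC1)=[CH:10]2`. The step drawn here, read from left to right, is a Diels-Alder reaction of an azine with an alkyne. Two bonds form, C2-C10 and C1-C9, and no bond breaks. The azine, `C[c:2]1[n:11][n:5][cH:1][n:4][n:3]1`, is a tetrazine: a six-membered ring of two carbons and four nitrogens, with C2 and C1 opposite each other and the nitrogens in two adjacent pairs, N3 beside N4 and N11 beside N5. C2 carries a methyl group and C1 a hydrogen. The alkyne, `[CH:10]#[C:9]C1CC1`, is terminal: C10 carries a hydrogen and C9 a cyclopropyl ring. C10-C9 drops to a double bond. C2-N3, C2-N11, N4-C1 and N5-C1 each drop to a single bond, while N3-N4 and N11-N5 each rise to a double bond. The product, `C[C@:2]12[CH:10]=[C:9](C3CC3)[C@H:1]([N:4]=[N:3]1)[N:5]=[N:11]2`, is a bicycle with C2 and C1 as bridgeheads, joined by three bridges of two atoms each. C2 now carries the methyl group, N3, N11 and C10; C1 carries its hydrogen, N4, N5 and C9. Gas phase, electronic energies, barriers from the separated molecules; the geometries come from B3LYP-D3(BJ)/def2-SVP. 21.7 kcal/mol at B3LYP/def2-SVP, 13.0 kcal/mol at B3LYP-D3(BJ)/def2-SVP: this step's barrier moves by -8.7 kcal/mol between the two. The moves of 182 steps computed alike in its class have the median -9.1 kcal/mol; eight of ten are found in the span from -10.9 kcal/mol to -7.2 kcal/mol: this step lies inside that span. For a next step of this class computed alike, add the class's median to its barrier at B3LYP/def2-SVP and allow 1.9 kcal/mol either way for the barrier at B3LYP-D3(BJ)/def2-SVP: in eight of ten cases or more a counted step stayed within the allowance. If nothing is added, this step's barrier at B3LYP/def2-SVP is 8.7 kcal/mol off the one at B3LYP-D3(BJ)/def2-SVP; the class's median added gives a sum of 12.6 kcal/mol, 0.4 kcal/mol away: within the allowance. This step belongs to the 182 steps counted.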